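`O=C(c1ccc[c:1]([N+:6]#[C-:2])c1)C(F)(F)F`

Of C1-C2 and C1-N6, which bond has to be made and which has to be broken in `O=C(c1ccc[c:1]([N+:6]#[C-:2])c1)C(F)(F)F>>O=C(c1ccc[c:1]([C:2]#[N:6])c1)C(F)(F)F`? As drawn, from left to right, this step is a rearrangement of an isocyanide to a nitrile.

C1-C2 forms and C1-N6 breaks. The three atoms to follow are therefore C1, N6 and C2.

What holds these atoms in the reactant? C1 is a carbon of a six-membered aromatic ring, and the isocyanide group is attached to it through N6. N6 has two neighbours, C1 and C2, and a triple bond joins it to C2. C2 is the terminal atom of the group, with N6 as its single neighbour. The drawing places a formal positive charge on N6 and a formal negative charge on C2.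

What else does the ring carry? It has a second substituent, a trifluoroacetyl group. The ring carbon that bears this group and C1 are separated by one further ring carbon, which places the two substituents meta to each other. The carbonyl carbon of the group is joined to the ring, to its oxygen and to a trifluoromethyl group. This whole group is drawn identically on both sides of the arrow, and the remaining ring positions carry hydrogen on both sides.

What is new in the product `[N:6]#[C:2][c:1]1cccc(C(=O)C(F)(F)F)c1`? C1 now bears C2, and N6 is the terminal atom, joined by the triple bond to C2 as its single neighbour. This is a cyano group, and the two formal charges of the isocyanide group are gone.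

Both barriers count from the reactant at its lowest located minimum, at B3LYP-D3(BJ)/def2-SVP in the gas phase, with geometries and harmonic frequencies of that level; in this class one molecule passes through the saddle point. Zero-point energy is what a molecule's vibrations keep at absolute zero; a barrier takes in its change from starting point to saddle point. 42.4 kcal/mol in electronic energy, 40.7 kcal/mol with zero-point energy: a correction of -1.7 kcal/mol. Over 192 counted reactions of the class: a median of -1.6 kcal/mol, -1.8 kcal/mol to -1.6 kcal/mol for four in five. What to try on a further reaction of the class: take off 1.6 kcal/mol, allow a margin of 0.2 kcal/mol; at least four cases in five stayed inside that. Here: 42.4 kcal/mol less 1.6 kcal/mol leaves 40.8 kcal/mol, against 40.7 kcal/mol computed: 0.1 kcal/mol apart, inside the margin.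

How often such an estimate holds was counted on some computed cases of the class; for further cases it may hold less often.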